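Which bonds form and which break in each reaction? Drawn out, the first reaction is `[H]/N=C/[CH:12]=[CH2:1].C=[CH:7][O:11]C>>[H]/N=C/[CH:12]([CH2:1][O:11]C)[CH:7]=C` and the second reaction is `[CH2:13]=[CH:14][CH:4]=[CH2:3].[CH4:8]>>[CH3:13]/[CH:14]=[CH:4]\[CH2:3][CH3:8]`.

Take the first reaction. C7-C12 forms, O11-C1 forms, and C7-O11 breaks, so that makes two new bonds and one lost. C12-C1, a double bond in the drawing, drops to a single bond. Now the molecules behind those labels. The chain on the left is a vinyl group on an imine carbon, and the imine nitrogen carries a hydrogen. C12 is the inner carbon of that vinyl group, and C1 is its terminal methylene. The partner is methyl vinyl ether: O11 holds a methyl group on one side and C7, the inner vinyl carbon, on the other. C7, C12, C1 and O11 are the reacting atoms, and at the transition state they form a ring of four atoms.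

What is there at the end? C12 is now a saturated carbon with one hydrogen and three carbon neighbours: the imine carbon, C1 and C7. C1 is a methylene joined to O11, so the methoxy group has moved from C7 onto C1. C7 keeps its terminal methylene and is now the inner carbon of a vinyl group on C12. Net result: the ether's carbon-oxygen bond has been added across the old double bond of the imine's vinyl group, and the chain now branches at C12.

Now the second reaction. Butadiene lays out four carbons in a row, C13, C14, C4 and C3, with C13 and C3 as its terminal methylenes. Methane brings C8 and H8. C13-H8 forms, C3-C8 forms, and C8-H8 breaks: again two new bonds and one lost. Inside the chain the double bonds shift. C13-C14 drops to a single bond, C3-C4 drops to a single bond, and C4-C14 rises to a double bond. C13, C14, C4, C3, C8 and H8 are the reacting atoms, and at the transition state they form a ring of six atoms.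

At the end C13 is a methyl group, C3 is a methylene inside the chain, and C8 is a methyl group on C3. The product is a pentene, an unbranched chain of five carbons, drawn cis, with its one double bond between C14 and C4.

Side by side, then. Each reaction makes a new carbon-carbon bond, and each starts from a chain of four heavy atoms with two double bonds in a row. That chain has a nitrogen at one end in the first reaction and is all carbon in the second reaction. The first reaction uses two neighbouring carbons at the vinyl end of its chain; the second reaction puts a new bond on each end of its chain. The bond that breaks joins carbon to oxygen in the first reaction and carbon to hydrogen in the second reaction. Counting drawn double bonds: three on the left of the first arrow and two on its right; two on the left of the second arrow and one on its right. Neither product holds a ring. H8 travels from C8 to C13 in the second reaction.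

Set the two drawings next to each other: in the second reaction a hydrogen is among the atoms whose bonds form or break, in the first reaction none is; both start from two molecules and end as one; the two are paired because their electronic barriers lie within 5.0 kcal/mol, their heavy atoms within three, they share no molecule and are not of one class.

Back to the drawings: the imine group and the methyl group on oxygen pass through the first reaction unchanged, and every carbon of the second reaction takes part.

The level is ωB97M-V/def2-TZVP on geometries from B3LYP-D3(BJ)/def2-SVP in the gas phase throughout; each barrier is counted from the separated molecules. Zero-point and thermal terms come from a frequency calculation at B3LYP-D3(BJ)/def2-SVP, at 298.15 K.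

The first reaction's barrier in kcal/mol: electronic energy 61.4; with zero-point energy 62.4; enthalpy 61.5; free energy (harmonic, 1 atm) 75.1; free energy (low modes after Grimme, 1 M) 73.4.

For the second reaction, in kcal/mol: 64.2 in electronic energy, 63.9 with zero-point energy, 62.5 as an enthalpy, 72.8 as a free energy (harmonic, 1 atm), 71.0 as a free energy (low modes after Grimme, 1 M).

Moving the standard state from 1 atm to 1 M lowers both free-energy barriers by 1.9 kcal/mol at 298.15 K (RT ln 24.46): in each reaction two molecules become one saddle point. Apart from the standard state, the last step moves the first reaction's barrier by about +0.2 and the second's by about 0.0 kcal/mol: the low modes' treatment after Grimme.

In electronic energy the second reaction's barrier is the higher by 2.8 kcal/mol; in free energy (low modes after Grimme, 1 M) the first reaction's is, by 2.4 kcal/mol: the order has turned round. Zero-point energy gives +1.3, the step to enthalpy +0.5, the step to free energy +3.3 and the last step +0.1 kcal/mol to the first reaction's barrier less the second's; a plus raises the first reaction's barrier against the second's. No other step moves the gap as far as the step to free energy does; that step leads in 42 of every 100 pairs of this kind (a hydrogen at the changing bonds in one reaction alone; both from two molecules to one) chosen as this one is, computed alike, in which one step leads at all. From enthalpy to free energy (harmonic, 1 atm) the first reaction's barrier shifts by +13.6 and the second reaction's by +10.3 kcal/mol; 3.3 kcal/mol lies between the two steps, and the higher one is the first reaction's. Of the first reaction's step of +13.6 kcal/mol from enthalpy to free energy (harmonic, 1 atm), translation gives +10.7, rotation +5.7, the vibrations -2.8 kcal/mol. The second reaction's step from enthalpy to free energy (harmonic, 1 atm), +10.3 kcal/mol, by its parts: +10.0 from translation, +1.9 from rotation, -1.6 kcal/mol from vibrations. From the motion of whole molecules (translation and rotation) come 4.5 kcal/mol between the two steps, and 1.2 kcal/mol of that is taken back by the vibrations; the larger of the two differences comes from the motion of whole molecules in 82 of 100 pairs of this kind in which this step leads. In this pair, as in 67 of 100 of its kind, the lower zero-point step is that of the reaction with a hydrogen among the atoms whose bonds form or break; here every pair of the kind is counted, whichever step leads, and only the two zero-point steps are compared.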